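What could the forecaster see, and what not? It had the two drawn structures, `[H]/N=[C:6](/[N:3]=[C:1](\C)N)[NH:4]C` and `CNC(C)(N)N=C=N`, the list of bonds that change, and the method that was to be used. It had no energy, no length and no bond order.

The structures alone tell this much. The methylamino nitrogen N4 is bonded to C6 in the reactant and to C1 in the product. N3 bridges C6 and C1 on both sides. So N4-C1 forms, N4-C6 breaks, and the reacting atoms N4, C6, N3 and C1 make a ring of four atoms on the way across. With labels the step is `[H]/N=[C:6](/[N:3]=[C:1](\C)N)[NH:4]C>>C[C:1](N)([N:3]=[C:6]=N)[NH:4]C`.

From there the forecaster reasoned about cost. It reasoned that the lone pairs of the amino groups are spread over two amidine units in the reactant, and that the product gives this up. It thought that a saturated C1 bearing three nitrogens and a cumulated C6 should place the product above the reactant. The transition state would then come late on the path, the forecaster argued, with the new bond expected to be already short and the old one expected to be stretched by a good deal. It also reasoned that the small ring would give the lone pair of N4 a poor line of attack on C1. The barrier should therefore stand above that of an ordinary rearrangement in one step, the forecaster concluded.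

What has to be known first? Whether there is one saddle point of the right kind. The calculation gives a single imaginary frequency of 261i cm-1, and the path has a single stage.

How close has N4 come to C1 there? The calculation gives N4-C1 measuring 1.74 Å at the transition state. On this length: the forecast of 1.68 Å for N4-C1 was 0.06 Å too short, which counts as a hit. For scale, the finished bond appears as N4-C1 measuring 1.46 Å at the product end of the path.

How far has N4 left C6? The bond starts as N4-C6 measuring 1.38 Å at the reactant end of the path, and the saddle point has N4-C6 measuring 1.57 Å at the transition state. On this length: the forecast of 1.82 Å for N4-C6 was 0.25 Å too long.

Lengths of a forming and a breaking bond are hard to set against each other, and a common scale is needed. For that, bond orders are Wiberg bond orders in the IAO basis and charges are IAO charges, at B3LYP-D3(BJ)/def2-SVP. On that scale N4-C1 has made 62% of its change in bond order at the transition state, while N4-C6 has made 32% of its change in bond order. Which of the two moves in the imaginary mode? There, N4-C1 makes up 91% of the stretching of the two forming and breaking bonds in the imaginary mode. Where does that put the saddle point along the path as a whole? The calculation finds that on average the two forming and breaking bonds stand at 47% of their change in bond order at the transition state. On the position: the blind forecast that the transition state would be late does not hold: the transition state is central.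

Does N4 change in charge while it bridges the two carbons? The calculation gives N4 with a charge of -0.34 e at the reactant end of the path and N4 with a charge of -0.25 e at the transition state.

Now the energies, and a convention has to be fixed before any of them is named: unless something else is named, an energy here is an electronic energy at ωB97M-V/def2-TZVP on geometries from B3LYP-D3(BJ)/def2-SVP in the gas phase, and a barrier is counted from the minimum at the reactant end of the path. Where does the product lie? The calculation gives an 18.4 kcal/mol reaction energy in electronic energy between the minima at the two ends of the path at ωB97M-V/def2-TZVP//B3LYP-D3(BJ)/def2-SVP in the gas phase. How high is the saddle point, and does the answer depend on the functional? On the geometry's own method the calculation gives a barrier in electronic energy above the minimum at the reactant end of the path at B3LYP-D3(BJ)/def2-SVP in the gas phase that comes to 49.7 kcal/mol. A second functional gives a barrier in electronic energy above the minimum at the reactant end of the path at M06-2X/def2-TZVP//B3LYP-D3(BJ)/def2-SVP in the gas phase that comes to 47.9 kcal/mol. The third gives a barrier in electronic energy above the minimum at the reactant end of the path at ωB97M-V/def2-TZVP//B3LYP-D3(BJ)/def2-SVP in the gas phase that comes to 46.3 kcal/mol. On the barrier: the blind forecast of 42.0 kcal/mol for the barrier in electronic energy above the minimum at the reactant end of the path at ωB97M-V/def2-TZVP//B3LYP-D3(BJ)/def2-SVP in the gas phase was 4.3 kcal/mol too low.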